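The xanthate `CS[C:9](=[S:5])[O:2][CH2:4][CH2:8]c1ccc(C#N)cc1` carries three groups on its thiocarbonyl carbon C9: the doubly bonded sulfur S5, a methylthio group, and the oxygen O2. O2 links C9 to a chain of two carbons. C4 is the methylene carbon bound to O2; C8 is the methylene carbon next to it, and it bears the aryl ring, a benzene ring with a cyano group para to the chain. Of the two hydrogens on C8, one is named H8, and C4 has two hydrogens of its own. The step as drawn is `CS[C:9](=[S:5])[O:2][CH2:4][CH2:8]c1ccc(C#N)cc1>>CS[C:9]([SH:5])=[O:2].N#Cc1ccc([CH:8]=[CH2:4])cc1`.

As drawn, from left to right, this step is a Chugaev elimination.

The product side holds two molecules. One of them, `CS[C:9]([SH:5])=[O:2]`, is a dithiocarbonate with a thiol hydrogen: C9 bears the methylthio group, O2 through a double bond, and S5 through a single bond, and S5 bears the former H8. The other, `N#Cc1ccc([CH:8]=[CH2:4])cc1`, is a styrene: C8 and C4 make up its vinyl group, with C8 attached to the aryl ring and C4 as the methylene end. One bond is new on this side: H8-S5 forms. Two bonds are gone: H8-C8 breaks, and C4-O2 breaks, which separates the chain from O2. C8-C4 rises to a double bond. O2-C9 rises to a double bond, and C9-S5 drops to a single bond. At the transition state the reacting atoms S5, H8, C8, C4, O2 and C9 form a ring of six atoms.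

Reaction energies are differences between the separate, relaxed molecules of the two sides; the two levels differ in how the energy is computed, not in the structures: the geometries are those of B3LYP-D3(BJ)/def2-SVP; the energies are electronic, in the gas phase. From M06-2X/def2-TZVP to ωB97M-V/def2-TZVP this step's reaction energy goes from 12.0 kcal/mol to 10.9 kcal/mol: the reaction energy shifts by -1.1 kcal/mol. In this class, with 224 steps counted, the median shift is -0.8 kcal/mol and eight of ten fall between -1.3 kcal/mol and -0.3 kcal/mol; this step, one of those counted, lies inside that span. For a further step in this class, the class's rule gives that step's reaction energy at ωB97M-V/def2-TZVP as the one at M06-2X/def2-TZVP less 0.8 kcal/mol, with a margin of 0.5 kcal/mol, as far as that span reaches from the median; that margin is on the change of level alone; 0.5 kcal/mol of margin on a median of 0.8 kcal/mol is more than half: what carries to a further step is the direction of the shift more than its size. For this step the rule yields 12.0 kcal/mol less 0.8 kcal/mol, that is 11.2 kcal/mol, where ωB97M-V/def2-TZVP gives 10.9 kcal/mol; the difference, 0.3 kcal/mol, is inside the margin; the rule aside, 1.1 kcal/mol separates the value at M06-2X/def2-TZVP from the value at ωB97M-V/def2-TZVP.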